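`CC(=O)OC[C@:3]1(C(F)(F)F)[CH2:1][C:7](=O)[O:6]1>>CC(=O)OC[C:3](C(F)(F)F)=[O:6].O=[C:7]=[CH2:1]`

`O=[C:7]1[CH2:1][C@:3](C2OCCO2)(C(F)(F)F)[O:6]1>>O=[C:7]=[CH2:1].FC(F)(F)[C:3](C1OCCO1)=[O:6]`

The pair shown is made of two reactions of a single class: from left to right as drawn, a [2+2] cycloreversion of a beta-lactone to a ketene and a carbonyl compound each time.

The single change between the two structures is the group on C3: acetoxymethyl in the acetoxymethyl member, 1,3-dioxolan-2-yl in the 1,3-dioxolan-2-yl member. Each left-hand side is one molecule built on a four-membered lactone ring. That ring runs from C3 through C1 and C7 to O6 and closes back on C3; C7 carries the carbonyl oxygen, and C3 carries a trifluoromethyl group beside the varied group. Each right-hand side holds two molecules: ketene, with C1 and C7 as its carbons, and a trifluoromethyl ketone, with C3 as its carbonyl carbon and O6 as its carbonyl oxygen. In both members C1-C3 breaks and O6-C7 breaks, while C1-C7 rises to a double bond and C3-O6 rises to a double bond. The varied group sits directly on C3, an atom whose bonds change: on a ring carbon on the left-hand side, on the ketone's carbonyl carbon on the right-hand side. In the acetoxymethyl member, C3 is joined to the group's methylene carbon, which bears the ester oxygen. In the 1,3-dioxolan-2-yl member, C3 is joined to the carbon between the two oxygens of the dioxolane ring.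

Only the medium changes; the reaction energies stay electronic and at B3LYP-D3(BJ)/def2-SVP; lower means further towards the negative; at 1.0 kcal/mol or less apart, two reaction energies are too close to call; right-hand side less left-hand side, taken between the separate, relaxed molecules of the two sides: that is either member's reaction energy; in the solvent model no structure is relaxed again: reactants and products stand as optimised in the gas phase. In the gas phase the acetoxymethyl member shows a reaction energy of 36.4 kcal/mol, the 1,3-dioxolan-2-yl member one of 39.8 kcal/mol; the difference comes to 3.4 kcal/mol, and the lower value belongs to the acetoxymethyl member. In a conductor-like polarizable continuum model of acetonitrile, 35.6 kcal/mol is computed as the reaction energy of the acetoxymethyl member, 40.0 kcal/mol as that of the 1,3-dioxolan-2-yl member, so that the acetoxymethyl member lies 4.4 kcal/mol lower. Run the 1,3-dioxolan-2-yl member's reaction forwards and the acetoxymethyl member's backwards, on paper: the energy of that exchange is the 1,3-dioxolan-2-yl member's reaction energy less the acetoxymethyl member's. As the medium changes, the acetoxymethyl member's reaction energy shifts by -0.8 kcal/mol, the 1,3-dioxolan-2-yl member's by +0.2 kcal/mol: the difference goes from +3.4 kcal/mol to +4.4 kcal/mol, a change of 1.0 kcal/mol. From 138 reactions of this class 170 pairs were formed and counted: a reaction energy shifts by 0.4 kcal/mol in the median, a difference by 0.5 kcal/mol (sizes only); eight in ten differences change by 1.0 kcal/mol at most; a lower member is named in the gas phase in 136 pairs; in the conductor-like model of acetonitrile that member stays lower in 129, gives way in none, and the call is too close in 7; this pair is part of that count. For a pair of the class that was not counted, estimate the difference in the conductor-like model of acetonitrile by the one in the gas phase; eight times out of ten the two lie within 1.0 kcal/mol; of the 136 ranked pairs the ranking survives in 129; here the difference is no steadier than a single reaction energy, whose median shift is 0.4 kcal/mol against 0.5 kcal/mol; whether the continuum model is right in itself, these counts do not say. This pair: a change of 1.0 kcal/mol in the difference, within the 1.0 kcal/mol that covers eight pairs in ten; and the acetoxymethyl member keeps the lower reaction energy from the gas phase to the conductor-like model of acetonitrile.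

How often such an estimate holds was counted on some computed cases of the class; for further cases it may hold less often.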